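`C=C[C:6]#[N+:3][O-:9].COB(OC)[C:8]#[CH:5]>>C=C[c:6]1[n:3][o:9][c:8](B(OC)OC)[cH:5]1`

`CC[C:6]#[N+:3][O-:9].COB(OC)[C:8]#[CH:5]>>CC[c:6]1[n:3][o:9][c:8](B(OC)OC)[cH:5]1`

Read from left to right, both reactions drawn here are of one class: each is a 1,3-dipolar cycloaddition of a nitrile oxide to an alkyne.

Both reactions use the same alkyne, `[CH:5]#[C:8]B(OC)OC`, a terminal alkyne with a hydrogen on C5 and a dimethoxyboryl group on C8. The nitrile oxide unit is also common to both: C6 is triple-bonded to N3, N3 is bonded to O9, and the drawing places a formal positive charge on N3 and a formal negative charge on O9. In each reaction, two bonds form: C6-C5 and O9-C8. No bond is drawn as breaking. The C6-N3 and C5-C8 triple bonds of the starting molecules appear as ring bonds in the product, where no formal charge remains. The one group that differs stands on C6, which is a vinyl group in the vinyl member and an ethyl group in the ethyl member. It is attached directly to C6, an atom that gains a bond, and none of its own atoms belongs to a bond drawn as forming. Each product is an isoxazole, a five-membered ring of C6, N3, O9, C8 and C5. The ring keeps the dimethoxyboryl group on C8, the hydrogen on C5 and the varied group on C6.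

No lower barrier is named where the two lie within 1.0 kcal/mol; all barriers here come from one level, B3LYP-D3(BJ)/def2-SVP, in the gas phase; each structure is optimised at B3LYP-D3(BJ)/def2-SVP, and the harmonic frequencies are computed on it at the same level; the zero of both barriers is the separated molecules; for the free energies every molecule counts as an ideal gas at 1 atm and 298.15 K; the free energy, unlike the electronic energy, counts that two separate molecules give up free motion to reach one saddle point. In electronic energy the barrier is 6.9 kcal/mol for the vinyl member and 5.9 kcal/mol for the ethyl member: 1.0 kcal/mol apart, and so too close to call. In free energy one finds a barrier of 19.7 kcal/mol for the vinyl member and of 18.3 kcal/mol for the ethyl member; the ethyl member's is the lower by 1.4 kcal/mol. The vinyl member's barrier moves by +12.8 kcal/mol from electronic energy to free energy, the ethyl member's by +12.4 kcal/mol: the gap (the ethyl member's barrier less the vinyl member's) goes from -1.0 kcal/mol to -1.4 kcal/mol and so moves by 0.4 kcal/mol. Taking the counted pairs of the class together, 244 pairs of 171 reactions, a gap moves by 0.6 kcal/mol in the median where a barrier moves by 12.2 kcal/mol (sizes alone), and by 1.3 kcal/mol or less in eight pairs of ten; of the 130 pairs with a called gap in electronic energy the order is the same in free energy for 106, the other way round for 1 and too close to call for 23; this pair is one of those counted. With a further pair of the class in view, the gap in electronic energy stands for the gap in free energy, give or take 1.3 kcal/mol in eight cases of ten; against a gap's 0.6 kcal/mol, a barrier's own median move is 12.2 kcal/mol: twice as much or more; how true the harmonic treatment is lies outside these numbers. This pair's gap moves by 0.4 kcal/mol, within the allowance of 1.3 kcal/mol; too close to call in electronic energy, the pair's order is called in free energy: the ethyl member has the lower barrier.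

How often such an estimate holds was counted on some computed cases of the class; for further cases it may hold less often.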